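How high is the barrier for this ring motion, and what does the ring look like at the top? Time to look at the drawing. `C1CCN(C(Nc2noc(C(C)(C)C)c2)=O)CCN1[C:4](=O)[C@H:5]1[CH2:2][O:1][CH2:6][CH2:3][CH2:7]1` Both energies and geometries were computed with a neural network potential, OrbMol v2. Reading from one end, a tert-butyl group sits on an isoxazole ring, and a urea link leaves that ring from the carbon beside its nitrogen. The urea's second nitrogen belongs to a diazepane ring, and the other nitrogen of that ring carries the amide carbonyl carbon C4. C4 is bonded to C5, a stereocentre, and C5 belongs to the ring that moves: C5-C2-O1-C6-C3-C7, closed by the C7-C5 bond. O1 is the ring oxygen, with C2 and C6 beside it. The motion is a tetrahydropyran ring passing out of its chair. Everything else rides along on C5 as one substituent, and the drawing leaves the ring's shape open. Which way does C4 point on C5 at the start? What shape does the ring reach at the end of the step? How much puckering does it carry at the top? C4 on C5 is axial in the starting chair. The path starts from this chair, which need not be the lower one. The ring sets out as a chair and finishes as a twist-boat. The ring's puckering amplitude reads 0.58 Å at the top, against 0.55 Å in the chair and 0.79 Å in the twist-boat. The potential aims to copy ωB97M-V in def2-TZVPD. Now the energies, my main question. Gas-phase electronic energy is meant, counted from the starting minimum, unless said otherwise. The step costs a 9.0 kcal/mol barrier in electronic energy. A single initial conformer lies behind the barrier. Adding the vibrational terms gives 9.0 kcal/mol as the free energy of activation at 298 K (low modes after Grimme). The second minimum sits 3.3 kcal/mol above the first in electronic energy. That leaves 5.7 kcal/mol in electronic energy for the reverse step. The free energy of the step at 298 K comes to 2.8 kcal/mol. The step stops short of the inverted chair, which was not computed.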